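Reading this the way I read any scheme, I start with what sits on the carbons that react: `[Cl:8][C:3][Cl:2].CCC(=O)[C:9]#[C:7]C(F)(F)F>>CCC(=O)[C:9]1=[C:7](C(F)(F)F)[C@:3]1([Cl:8])[Cl:2]`. The step drawn here, read from left to right, is an addition of a singlet carbene to an alkyne (a cyclopropene forms). The left side has two molecules. The first is dichlorocarbene, `[Cl:8][C:3][Cl:2]`, where C3 carries the two chlorines, Cl2 and Cl8, and no other atom. The second is an alkyne with a different group at each end, `CCC(=O)[C:9]#[C:7]C(F)(F)F`. C9 carries the carbonyl carbon of a propanoyl group, which makes this molecule an ethyl ketone, and C7 carries a trifluoromethyl group. The oxygen stands on the carbon next to C9, and the three fluorines stand on the carbon next to C7. No hydrogen sits on C3, C7 or C9. The right side has one molecule, `CCC(=O)[C:9]1=[C:7](C(F)(F)F)[C:3]1([Cl:8])[Cl:2]`, a cyclopropene with a three-membered ring of C3, C7 and C9. Two new bonds appear, C3-C9 and C3-C7, and the drawing shows no bond breaking. C9-C7 is a triple bond in the alkyne and a double bond in the ring. C3 now has four bonds, two to chlorine and two to ring carbons, and it is the one ring atom with no double bond. The energies are electronic, in the gas phase; reaction energies are differences between the separate, relaxed molecules of the two sides; both levels are run on one set of geometries, from B3LYP-D3(BJ)/def2-SVP. For this step the calculation gives a reaction energy of -64.9 kcal/mol at B3LYP/def2-SVP and of -71.5 kcal/mol at B3LYP-D3(BJ)/def2-SVP; the shift is -6.6 kcal/mol. Over 239 counted steps of this class, the median shift is -4.7 kcal/mol and eight of ten fall between -7.8 kcal/mol and -3.3 kcal/mol; this step is among those counted and lies inside that span. With a further step of this class in hand, the class's rule gives that step's reaction energy at B3LYP-D3(BJ)/def2-SVP as the one at B3LYP/def2-SVP less 4.7 kcal/mol, usually to within 3.1 kcal/mol, that span's farthest reach from its median; what the margin covers is the shift's spread among the counted steps, not the error of either level. On this step: -64.9 kcal/mol less 4.7 kcal/mol gives -69.6 kcal/mol, against -71.5 kcal/mol at B3LYP-D3(BJ)/def2-SVP; the two values lie 1.9 kcal/mol apart, inside the margin.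

How often such an estimate holds was counted on some computed cases of the class; for further cases it may hold less often.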